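In `C[c:3]1oc(=O)[cH:5][cH:9][cH:1]1.CO[C:2]#[CH:4]>>CO[C:2]1=[CH:4][C@H:5]2C(=O)O[C@:3]1(C)[CH:1]=[CH:9]2`, C3 of the ring carries a methyl group and is bonded to the ring oxygen, C5 carries a hydrogen and stands next to the carbonyl carbon, C2 of the alkyne carries a methoxy group, and C4 carries a hydrogen. The step drawn here, read from left to right, is a Diels-Alder reaction of a 2-pyrone with an alkyne.

What is each molecule? The first reactant is a six-membered ring with one oxygen atom in it, a cyclic ester. The second is a terminal alkyne, with the triple bond running between C2 and C4. The product is a single molecule, a bridged bicyclic lactone with C5 and C3 as its bridgeheads.

Which bonds are new? C5-C4 forms and C3-C2 forms. The hydrogen-bearing end of the alkyne is now joined to the carbon next to the carbonyl group, and the methoxy-bearing end to the methyl-bearing carbon. No bond between two atoms is gone from the drawing.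

What becomes of the multiple bonds? In the reactant ring, drawn with alternating bonds, C5-C9 and C1-C3 are double and C9-C1 is single. On the product side, C5-C9 drops to a single bond, C1-C3 drops to a single bond, and C9-C1 rises to a double bond. C4-C2, triple in the alkyne, is a double bond in the product.

What do the bridgeheads look like now? C5 and C3 are both stereocentres, each drawn with one definite configuration.

Both reaction energies are taken between the separate, relaxed molecules of the two sides, the reactant side's energy being taken off the product side's; everything here is at B3LYP-D3(BJ)/def2-SVP in the gas phase, the geometries and harmonic frequencies too; the class is one in which two molecules become one; each species counts as an ideal gas at 1 atm, 298.15 K. The correction of this step is +18.6 kcal/mol: its reaction energy is -44.7 kcal/mol in electronic energy and -26.1 kcal/mol in free energy. Two molecules end as one, so free motion has turned into vibration: the entropy term alone comes to +15.7 kcal/mol; the remaining +2.9 kcal/mol of the correction comes from zero-point energy and thermal enthalpy. Whatever the class, over 22,021 computed steps in which two molecules become one, the largest with 28 non-hydrogen atoms, the median of the corrections is +18.1 kcal/mol and four in five fall between +16.1 kcal/mol and +19.7 kcal/mol; where no class is known, add 18.1 kcal/mol to the electronic reaction energy and keep a margin of 2.0 kcal/mol. That count is mostly of cycloadditions, though, and a whole class of any kind can lie outside its margin, often at about 15 kcal/mol. Within the class, over 389 counted steps, the correction has its median at +18.1 kcal/mol; +16.6 kcal/mol to +18.9 kcal/mol holds four of five; this step's own correction lies inside that range. On a further step of the class the estimate of the reaction energy in free energy is its electronic reaction energy plus 18.1 kcal/mol, give or take 1.5 kcal/mol (how far that range reaches from its median); both margins are on the correction between the two kinds of energy, neither on the level's own error. Worked on this step, the rule by the count of molecules gives -26.6 kcal/mol; computed: -26.1 kcal/mol; 0.5 kcal/mol apart, inside the count's margin of 2.0 kcal/mol. Worked with the class's median, -44.7 kcal/mol plus 18.1 kcal/mol comes to -26.6 kcal/mol, 0.5 kcal/mol from the computed -26.1 kcal/mol, inside the class's margin of 1.5 kcal/mol; of the two rules neither lands nearer.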